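The forecaster could see the structures of the two molecules, the bonds that change, the level of theory and the medium, and it could see no number of the calculation. The reaction as drawn is `CC(C)(C)[C:2]#[N+:4][N-:8]C.c1coc([C:7]#[CH:3])n1>>CC(C)(C)[c:2]1[n:4][n:8](C)[c:7](-c2ncco2)[cH:3]1`. As drawn, from left to right, this step is a 1,3-dipolar cycloaddition of a nitrile imine to an alkyne. Partner A is `C[N-:8][N+:4]#[C:2]C(C)(C)C`, which bears C2, N4 and N8, and partner B is `[CH:3]#[C:7]c1ncco1`, which bears C3 and C7. Partner A is a chain of three atoms, C2, N4 and N8, with a formal positive charge on N4 and a formal negative charge on N8. C2 carries the tert-butyl group and N8 carries the methyl group. In partner B, C3 is the terminal alkyne carbon with its hydrogen, and C7 carries the oxazole ring. The bonds C2-C3 and N8-C7 form. In the product, C2, N4, N8, C7 and C3 make up a five-membered ring.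

The forecaster reasoned that the oxazole ring on C7 would activate the alkyne and keep the frontier-orbital gap narrow. It thought that the tert-butyl group on C2 would add to the barrier through contact with the approaching alkyne. The forecaster inferred a figure for the barrier from these two effects. For the geometry, the forecaster reasoned that the terminal carbon C3 would be open to attack by C2 and that the oxazole ring would give C3 the larger orbital coefficient. It expected N8-C7 to stay long at the saddle point because C7 would be the substituted carbon and less favourably polarised. The forecaster argued that the strong release of energy on forming the ring should place the saddle point early, with both forming bonds long.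

Unless the sentence names something else, read every energy as electronic energy at ωB97M-V/def2-TZVP on geometries from B3LYP-D3(BJ)/def2-SVP in the gas phase and every barrier as measured from the separated molecules. For the climb from the two molecules, the calculation gives a barrier that comes to 4.0 kcal/mol in electronic energy above the separated molecules at ωB97M-V/def2-TZVP//B3LYP-D3(BJ)/def2-SVP in the gas phase. The blind forecast of 12.0 kcal/mol for the barrier in electronic energy above the separated molecules at ωB97M-V/def2-TZVP//B3LYP-D3(BJ)/def2-SVP in the gas phase proved 8.0 kcal/mol too high. Over the whole step the computed profile arrives at a reaction energy that comes to -118.8 kcal/mol in electronic energy between the separate, relaxed molecules of the two sides at ωB97M-V/def2-TZVP//B3LYP-D3(BJ)/def2-SVP in the gas phase. On the deformation of the partners, the electronic distortion energy of partner A at B3LYP-D3(BJ)/def2-SVP in the gas phase, 7.1 kcal/mol, is larger than that of partner B, 4.4 kcal/mol. Between the partners stands an electronic interaction energy of -12.6 kcal/mol between the two distorted partners at the transition state at B3LYP-D3(BJ)/def2-SVP in the gas phase. Among the frontier orbitals are the HOMO of partner A at -5.7 eV at B3LYP-D3(BJ)/def2-SVP and the LUMO of partner B at -1.3 eV at B3LYP-D3(BJ)/def2-SVP. The gap from the HOMO of partner A to the LUMO of partner B at B3LYP-D3(BJ)/def2-SVP, 4.4 eV, is smaller than the gap from the HOMO of partner B to the LUMO of partner A at B3LYP-D3(BJ)/def2-SVP, 6.4 eV.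

Now the geometry. The optimised transition state has a C2-C3 distance of 2.28 Å at the transition state. The forecast of 2.25 Å for C2-C3 proved 0.03 Å too short, which counts as a hit. For the other forming bond the transition state has an N8-C7 distance of 2.63 Å. The forecast of 2.55 Å for N8-C7 proved 0.08 Å too short, which counts as a hit. The ring of the product closes with a C2-C3 distance of 1.41 Å at the product end of the path and an N8-C7 distance of 1.37 Å.

By bond order is meant the Wiberg bond order in the IAO basis, by charge the IAO charge, at B3LYP-D3(BJ)/def2-SVP. Charge moves between the partners: partner A has given up 0.14 e of charge at the transition state, and partner B has taken up 0.14 e of charge at the transition state. On the carbon terminus of partner A the calculation traces C2 with a charge of -0.09 e at the reactant end of the path, then C2 with a charge of 0.01 e at the transition state. On the nitrogen terminus it traces N8 with a charge of -0.26 e at the reactant end of the path, then N8 with a charge of -0.21 e at the transition state.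

How far have the bonds come? The transition state shows C2-C3 with a bond order of 0.25 and N8-C7 with a bond order of 0.13. The remaining bonds of the ring show N4-N8 with a bond order of 1.50, C2-N4 with a bond order of 2.07 and C3-C7 with a bond order of 2.58. The path runs in one stage, and along the path N8-C7 lags behind C2-C3. The path has a synchronicity of 0.72 at the transition state. In terms of progress, C2-C3 stands at 17% of its change in bond order at the transition state, and N8-C7 stands at 10% of its change in bond order. On average the two forming bonds stand at 13% of their change in bond order. The blind forecast that the transition state would be early holds: the saddle point is early.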